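`C[C:8]1=[C:1](C(=O)C(F)(F)F)[C@@H:7]2CC[C@H:2]1[C:5]2=[O:4]`

One group differs, and nothing else: C1 carries a trifluoroacetyl group in `C[C:8]1=[C:1](C(=O)C(F)(F)F)[C@@H:7]2CC[C@H:2]1[C:5]2=[O:4]` and a phenyl group in `C[C:8]1=[C:1](c2ccccc2)[C@@H:7]2CC[C@H:2]1[C:5]2=[O:4]`. The methyl group on C8, the carbonyl bridge and the two methylene carbons between C2 and C7 are shared. Drawn out for the trifluoroacetyl member, the step is `C[C:8]1=[C:1](C(=O)C(F)(F)F)[C@@H:7]2CC[C@H:2]1[C:5]2=[O:4]>>C[C:8]1=[CH:2]CC[CH:7]=[C:1]1C(=O)C(F)(F)F.[C-:5]#[O+:4]`. The labels carry over unchanged to the phenyl member.

Reading the bonds off: C5 is the carbonyl carbon bridging C7 and C2. C7-C5 breaks and C2-C5 breaks, and C5 leaves with O4 as carbon monoxide, with C5-O4 rising to a triple bond. What stays behind is a diene: C7-C1 rises to a double bond, C8-C2 rises to a double bond, and C1-C8 drops to a single bond.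

Where does the change sit, then? C1 neither gains nor loses a neighbour, but it belongs to the reacting atoms: two of its ring bonds change order as drawn. It is bonded directly to C7, one of the two atoms that let go of C5. C2 sits two bonds away from C1, through C8. The change is placed unevenly relative to the two breaking bonds.

Open questions for later me: what does the swap do to the barrier? What happens to each breaking bond at the saddle point? How evenly do they change? Where does the step end?

Starting with the energies, the level is ωB97M-V/def2-TZVP//B3LYP-D3(BJ)/def2-SVP in the gas phase and the energies are given in electronic energy, unless something else is named; a barrier is counted from the reactant at its lowest located minimum. For the swap itself, going from the phenyl member to the trifluoroacetyl member lowers the barrier in electronic energy above the reactant at its lowest located minimum at ωB97M-V/def2-TZVP//B3LYP-D3(BJ)/def2-SVP in the gas phase by 1.3 kcal/mol, from 39.6 kcal/mol to 38.3 kcal/mol.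

Next the two saddle points, one bond at a time. What happens at C7-C5, on the atom bonded to C1? C7-C5 at the transition state of the phenyl member, 2.04 Å, is longer than that bond at the transition state of the trifluoroacetyl member, 1.96 Å. Then C2-C5, at the other end of the bridge: C2-C5 at the transition state of the trifluoroacetyl member, 2.35 Å, is longer than that bond at the transition state of the phenyl member, 2.16 Å.

Now the progress of the bonds. The bond orders are of Wiberg's kind, in the IAO basis, at B3LYP-D3(BJ)/def2-SVP. Inside the trifluoroacetyl member, C2-C5 is further along than C7-C5 at the transition state of the trifluoroacetyl member. How evenly do the two breaking bonds change across the pair? The synchronicity at the transition state of the phenyl member, 0.94, is larger than that at the transition state of the trifluoroacetyl member, 0.81. And how far have they come as a couple? The mean share of their change in bond order that the two breaking bonds have made at the transition state of the phenyl member, 57%, and that at the transition state of the trifluoroacetyl member, 61%, are about the same. Placing each saddle point along the step, the transition state of the phenyl member is central, while the transition state of the trifluoroacetyl member is late.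

Where does the step end? The reaction energy in electronic energy between the separate, relaxed molecules of the two sides at ωB97M-V/def2-TZVP//B3LYP-D3(BJ)/def2-SVP in the gas phase for the phenyl member, 10.3 kcal/mol, and that for the trifluoroacetyl member, 10.8 kcal/mol, are about the same. Back to the barriers for one look at the geometry method alone: the barrier in electronic energy above the reactant at its lowest located minimum at B3LYP-D3(BJ)/def2-SVP in the gas phase for the phenyl member, 36.6 kcal/mol, and that for the trifluoroacetyl member, 35.6 kcal/mol, are about the same.

Does the barrier go along with the C7-C5 distance at the transition state?

In this pair the lower barrier in electronic energy above the reactant at its lowest located minimum at ωB97M-V/def2-TZVP//B3LYP-D3(BJ)/def2-SVP in the gas phase goes with the shorter C7-C5 distance at the transition state.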